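Start from what is drawn. The dipole `C[N-:2][N+:3]#[C:4]C(F)(F)F` carries a methyl group on N2 and a trifluoromethyl group on C4, with N3 between them; N2 has the formal negative charge and N3 the positive one. The alkyne `COC[C:1]#[C:7]C` has a methoxymethyl group on C1 and a methyl group on C7. In the product `COC[c:1]1[c:4](C(F)(F)F)[n:3][n:2](C)[c:7]1C` the bonds C4-C1 and N2-C7 are new bonds, so a ring closes. At the saddle point the reacting atoms form a ring of five atoms. Whole step for later reference: `C[N-:2][N+:3]#[C:4]C(F)(F)F.COC[C:1]#[C:7]C>>COC[c:1]1[c:4](C(F)(F)F)[n:3][n:2](C)[c:7]1C`.

Now the expectation from structures alone. The forecaster reasoned that the trifluoromethyl group pulls electron density out of the dipole, so that the alkyne would act as the nucleophilic component. It reasoned that neither alkyne substituent should create a mismatch. The forecaster judged the dipole to be intrinsically reactive with a small cost of bending, and the climb from the complex was expected to be small accordingly. For the energy of reaction, the forecaster argued that two triple bonds would be traded for two new sigma bonds inside an aromatic heterocycle, and that the charge separation of the dipole would vanish. It therefore expected the product to lie a long way below the complex.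

Convention before any energy: the level is ωB97M-V/def2-TZVP//B3LYP-D3(BJ)/def2-SVP in the gas phase and the energies are given in electronic energy, unless something else is named; a barrier is counted from the complex of the two partners. For this saddle point the calculation gives a barrier of 12.4 kcal/mol in electronic energy above the complex of the two partners at ωB97M-V/def2-TZVP//B3LYP-D3(BJ)/def2-SVP in the gas phase. On that number, the blind forecast of 13.0 kcal/mol for the barrier in electronic energy above the complex of the two partners at ωB97M-V/def2-TZVP//B3LYP-D3(BJ)/def2-SVP in the gas phase lies 0.6 kcal/mol over the calculated value and counts as a hit. The other end of the path is a reaction energy of -114.6 kcal/mol in electronic energy between the minima at the two ends of the path at ωB97M-V/def2-TZVP//B3LYP-D3(BJ)/def2-SVP in the gas phase. The blind forecast of -75.0 kcal/mol for the reaction energy in electronic energy between the minima at the two ends of the path at ωB97M-V/def2-TZVP//B3LYP-D3(BJ)/def2-SVP in the gas phase lies 39.6 kcal/mol over the calculated value.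

Next, the same saddle point in the other kinds of energy, one correction at a time. With the vibrational ground level included, going from electronic energy to electronic energy with zero-point energy at B3LYP-D3(BJ)/def2-SVP in the gas phase moves the barrier, counted from the complex of the two partners, by 0.1 kcal/mol, which counts as about the same. Note to self: the enthalpy of activation is the enthalpy difference between saddle point and starting minimum, meaning electronic energy plus zero-point and thermal terms. Here going from electronic energy to enthalpy at B3LYP-D3(BJ)/def2-SVP in the gas phase moves the barrier, counted from the complex of the two partners, by 0.9 kcal/mol, which counts as about the same, and the value itself is a barrier of 11.5 kcal/mol in enthalpy above the complex of the two partners at ωB97M-V/def2-TZVP//B3LYP-D3(BJ)/def2-SVP in the gas phase. For the free energy, going from electronic energy to free energy (harmonic, 1 atm) at B3LYP-D3(BJ)/def2-SVP in the gas phase raises the barrier, counted from the complex of the two partners, by 3.5 kcal/mol. Changing how the low modes are handled, going from electronic energy to free energy (low modes after Grimme, 1 atm) at B3LYP-D3(BJ)/def2-SVP in the gas phase raises the barrier, counted from the complex of the two partners, by 1.8 kcal/mol, which leaves a barrier of 14.2 kcal/mol in free energy (low modes after Grimme, 1 atm) above the complex of the two partners at ωB97M-V/def2-TZVP//B3LYP-D3(BJ)/def2-SVP in the gas phase. Last item is the standard state, where the harmonic treatment yields a barrier of 15.9 kcal/mol in free energy (harmonic, 1 M) above the complex of the two partners at ωB97M-V/def2-TZVP//B3LYP-D3(BJ)/def2-SVP in the gas phase.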